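`c1coc([C:7]([O:8][CH2:5][CH:9]=[CH2:3])=[S:4])c1>>c1coc([C:7](=[O:8])[S:4][CH2:3][CH:9]=[CH2:5])c1`

`CC(C)[C:7]([O:8][CH2:5][CH:9]=[CH2:3])=[S:4]>>CC(C)[C:7](=[O:8])[S:4][CH2:3][CH:9]=[CH2:5]`

The two reactions shown share their class: either one, taken from left to right as drawn, is a [3,3] rearrangement of an O-allylic thiono compound to the S-allylic thiolo compound, drawn as one step.

Both members share a three-carbon allyl chain, C5, C9 and C3, and a carbon C7 bonded to S4 and to O8 on each side. The left-hand side of each reaction is a thiono compound in which O8 carries the chain through C5, with C3 as the terminal methylene end. The right-hand side is a thiolo compound in which S4 carries the chain through C3, with C5 as the terminal methylene end. In both reactions, S4-C3 is the new bond of the right-hand side, and O8-C5 is gone from it. C7-O8 rises to a double bond and S4-C7 drops to a single bond. C5-C9 rises to a double bond and C9-C3 drops to a single bond. The one group changed is the group on C7. In the 2-furyl member it is a ring of five atoms, bonded through the ring carbon next to the ring oxygen; in the isopropyl member it is an isopropyl group, bonded through its central carbon. On both sides of each reaction this group sits on C7, itself an atom whose bonds change. O8 and S4 stand one atom away from the group, and the chain atoms lie beyond them.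

A difference of 1.0 kcal/mol or less is too close to call; above that, the lower reaction energy is the more negative or less positive one; the structures of reactants and products were optimised once, at B3LYP-D3(BJ)/def2-SVP, and both levels use them; what is compared throughout is the electronic reaction energy in the gas phase; either member's reaction energy is a difference between the reactant and the product, each at its lowest located minimum: right-hand side less left-hand side.

The 2-furyl member's reaction energy at M06-2X/def2-TZVP amounts to -10.0 kcal/mol, the isopropyl member's to -12.0 kcal/mol; the two differ by 2.0 kcal/mol, with the isopropyl member the lower.

The 2-furyl member has a reaction energy of -11.8 kcal/mol at ωB97M-V/def2-TZVP, the isopropyl member one of -13.7 kcal/mol: the isopropyl member is lower in reaction energy by 1.9 kcal/mol.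

The isopropyl member's reaction energy less the 2-furyl member's equals the energy of an exchange on paper, in which the isopropyl member's reaction runs forwards and the 2-furyl member's backwards.

Putting ωB97M-V/def2-TZVP in place of M06-2X/def2-TZVP shifts the 2-furyl member's reaction energy by -1.8 kcal/mol and the isopropyl member's by -1.7 kcal/mol; the difference was -2.0 kcal/mol and becomes -1.9 kcal/mol: a change of 0.1 kcal/mol.

In this class, where 143 pairs of 121 reactions are counted, the median shift of a reaction energy is 1.6 kcal/mol in size, the median change of a difference 0.2 kcal/mol; eight in ten differences change by 0.5 kcal/mol or less; for the 70 pairs that can be ranked at M06-2X/def2-TZVP, the ranking at ωB97M-V/def2-TZVP is the same in 55, reversed in none and too close to call in 15; this pair is part of that count.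

On a further pair from this class, take the difference as it stands at M06-2X/def2-TZVP and use that value at ωB97M-V/def2-TZVP: eight pairs out of ten stay within 0.5 kcal/mol; of the 70 ranked pairs the ranking survives in 55; the 0.2 kcal/mol of a difference compares with 1.6 kcal/mol for a reaction energy on its own: at least double; the accuracy of either level is not what these counts test.

This pair: a change of 0.1 kcal/mol in the difference, within the 0.5 kcal/mol that covers eight pairs in ten; and the isopropyl member keeps the lower reaction energy from M06-2X/def2-TZVP to ωB97M-V/def2-TZVP.

How often such an estimate holds was counted on some computed cases of the class; for further cases it may hold less often.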